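The bonds to make and break are read from `CCOC(=O)[C:3]#[N+:1][S-:8].CC(C)(C)[C:4]#[CH:2]>>CCOC(=O)[c:3]1[n:1][s:8][c:4](C(C)(C)C)[cH:2]1`. The step drawn here, read from left to right, is a 1,3-dipolar cycloaddition of a nitrile sulfide to an alkyne. C3-C2 and S8-C4 are the two new bonds, and no bond between two atoms is gone on the product side. The first reactant, `CCOC(=O)[C:3]#[N+:1][S-:8]`, is the nitrile sulfide: a chain of C3, N1 and S8, with a triple bond C3-N1, a formal positive charge on N1 and a formal negative charge on S8. C3 carries an ethyl ester group through its carbonyl carbon, and S8 has no partner beyond N1. The second reactant, `[CH:2]#[C:4]C(C)(C)C`, is a terminal alkyne, with a triple bond C2-C4, a hydrogen on C2 and a tert-butyl group on C4. The new bond C3-C2 joins the ester-bearing carbon to the hydrogen-bearing end of the alkyne, and the new bond S8-C4 joins sulfur to the end with the tert-butyl group. The product, `CCOC(=O)[c:3]1[cH:2][c:4](C(C)(C)C)[s:8][n:1]1`, is a neutral isothiazole, a five-membered ring that runs C3, N1, S8, C4, C2 and back to C3. Its drawing has ring bonds at C3-N1 and C2-C4, and the formal charges on N1 and S8 are gone. The two levels differ in how the energy is computed, not in the structures: the geometries are those of B3LYP-D3(BJ)/def2-SVP; by reaction energy is meant the difference between the separate, relaxed molecules of the two sides; the energies are electronic, in the gas phase. From B3LYP/def2-SVP to B3LYP-D3(BJ)/def2-SVP this step's reaction energy goes from -78.1 kcal/mol to -86.9 kcal/mol: a shift of -8.8 kcal/mol. For this class (396 counted steps), the median shift is -8.8 kcal/mol and eight of ten fall between -10.6 kcal/mol and -7.0 kcal/mol; this step, one of those counted, lies inside that span. On a further step of the class, the class's rule gives that step's reaction energy at B3LYP-D3(BJ)/def2-SVP as the one at B3LYP/def2-SVP less 8.8 kcal/mol, allowing 1.8 kcal/mol, as far as that span reaches from the median; that margin is on the change of level alone. Worked on this step, -78.1 kcal/mol less 8.8 kcal/mol makes -86.9 kcal/mol: the value at B3LYP-D3(BJ)/def2-SVP, to the tenth.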